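`CC(=O)[CH:4]([N:9]=[C:8]=O)[O:3]C`

A: On C4 of the reactant sit a hydrogen, an acetyl group, the methoxy oxygen O3 and the nitrogen N9. N9 belongs to an isocyanate, whose carbon C8 carries double bonds to N9 and to an oxygen of its own. The reaction as drawn is `CC(=O)[CH:4]([N:9]=[C:8]=O)[O:3]C>>CC(=O)/[CH:4]=[N:9]/[C:8](=O)[O:3]C`.

B: So the methoxy group moves? Which bonds change?

A: O3 moves from C4 to C8, with N9 as the bridge. C8-O3 forms and C4-O3 breaks. C8-N9 drops to a single bond and C4-N9 rises to a double bond. C4 keeps its acetyl group and O3 its methyl group. At the transition state the reacting atoms C4, O3, C8 and N9 form a ring of four atoms.

B: What should one expect from these structures alone?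

A: The forecaster reasoned that the ring of four atoms would cost energy. It argued that the electrophilic C8 and the push of N9 into C4 should pay back part of that cost.

B: And the course of the path?

A: The forecaster reasoned that O3 would bond early to the strongly electrophilic C8, so C8-O3 should change before C4-O3. The forecaster pictured a path in two stages, with a short stretch in which O3 would be bound to both carbons. The transition state was expected to sit about midway along the path.

B: What are the terms of the calculation?

A: The level is B3LYP-D3(BJ)/def2-SVP in the gas phase and the energies are given in electronic energy, unless something else is named; a barrier is counted from the minimum at the reactant end of the path. By bond order is meant the Wiberg bond order in the IAO basis.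

B: Where do C8-O3 and C4-O3 stand partway up?

A: At 26% of the stretch of the path in which the bonds change the electronic energy at B3LYP-D3(BJ)/def2-SVP in the gas phase is 38.5 kcal/mol above the minimum at the reactant end of the path, with C8-O3 at 1.78 Å (bond order 0.38), C4-O3 at 1.63 Å (0.75).

B: Where does the transition state lie?

A: The transition state comes at 44% of the stretch of the path in which the bonds change. The blind forecast that the transition state would be central holds: judged by how far the bond changes have come, the transition state is central.

B: How high is it?

A: The calculation gives a barrier in electronic energy above the minimum at the reactant end of the path at B3LYP-D3(BJ)/def2-SVP in the gas phase that comes to 45.5 kcal/mol. Beside it stands a barrier in electronic energy above the minimum at the reactant end of the path at ωB97M-V/def2-TZVP//B3LYP-D3(BJ)/def2-SVP in the gas phase that comes to 46.1 kcal/mol. For the height, the blind forecast of 31.0 kcal/mol for the barrier in electronic energy above the minimum at the reactant end of the path at B3LYP-D3(BJ)/def2-SVP in the gas phase came out 14.5 kcal/mol too low.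

B: Do C8-O3 and C4-O3 change together or one after the other?

A: C8-O3 is half changed at 38% of the stretch of the path in which the bonds change, and C4-O3 is half changed at 42% of that stretch. As to the sequence, the blind forecast that C8-O3 would change before C4-O3 along the path stays open: the calculation does not settle it.

B: How many stages does the path have?

A: The forecast that the path would run in two stages does not hold: the path has a single stage.

B: What do C8-O3 and C4-O3 look like further along?

A: At 76% of the stretch of the path in which the bonds change the electronic energy at B3LYP-D3(BJ)/def2-SVP in the gas phase is 33.8 kcal/mol above the minimum at the reactant end of the path, with C8-O3 at 1.41 Å (bond order 0.94), C4-O3 at 2.25 Å (0.07). At 76% of that stretch the path is not yet at its end: the energy there lies 34.2 kcal/mol above the minimum at the product end of the path. The step has a reaction energy of -0.4 kcal/mol in electronic energy between the minima at the two ends of the path at B3LYP-D3(BJ)/def2-SVP in the gas phase.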